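`c1ccc([CH:3]=[N+:4]=[N-:7])cc1.C1[CH:9]=[CH:6]1`

Let us begin with the bonds. Two bonds have to be made: C3-C9 forms and N7-C6 forms. You can read the partners off the drawing: `c1ccc([CH:3]=[N+:4]=[N-:7])cc1` carries C3, N4 and N7 in a row, with the phenyl ring on C3, and `C1[CH:9]=[CH:6]1` brings C9 and C6 as the double bond of a three-membered ring. In the product `c1ccc([C@@H:3]2[N:4]=[N:7][C@@H:6]3C[C@H:9]23)cc1` a new ring stands beside the three-membered one. C3-N4 drops to a single bond. C9-C6 drops to a single bond as well. At the transition state the reacting atoms form a ring of five atoms, namely C3, N4, N7, C6 and C9.

Now you ask for the barrier of this step. How high is it? And what exactly do you mean by the word? One saddle point can carry several numbers, so a convention has to be fixed before any of them is quoted. For everything I say from here on, the level is ωB97M-V/def2-TZVP//B3LYP-D3(BJ)/def2-SVP in the gas phase and the energies are given in electronic energy, unless something else is named; a barrier is counted from the separated molecules.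

With that settled, the cycloaddition shows a barrier in electronic energy above the separated molecules at ωB97M-V/def2-TZVP//B3LYP-D3(BJ)/def2-SVP in the gas phase that comes to 9.6 kcal/mol.

From where else can you count? There is a second starting point, and for it you find a barrier in electronic energy above the complex of the two partners at ωB97M-V/def2-TZVP//B3LYP-D3(BJ)/def2-SVP in the gas phase that comes to 12.9 kcal/mol.

How far apart do the two zeros lie at the level that supplied the geometries? There, counted from the complex of the two partners the barrier in electronic energy at B3LYP-D3(BJ)/def2-SVP in the gas phase is 4.3 kcal/mol higher than counted from the separated molecules. One caution: in a basis of this size each partner borrows the other's basis functions once the two are close, which lowers the complex and the transition state by a few kcal/mol against the separated molecules (basis-set superposition).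

Next question: what happens to the number when you keep every geometry and change only the method? The answer comes side by side: keeping the structures of the saddle point and of the minima on both sides as B3LYP-D3(BJ)/def2-SVP gave them, the barrier in electronic energy above the separated molecules in the gas phase is 6.3 kcal/mol at B3LYP-D3(BJ)/def2-SVP, 12.3 kcal/mol at B3LYP/6-31G(d), 8.3 kcal/mol at B3LYP-D3(BJ)/def2-TZVP, 8.2 kcal/mol at M06-2X/6-31G(d) and 9.6 kcal/mol at ωB97M-V/def2-TZVP.

You can also take each method against the one that gave the geometries. For the variant in the other double-zeta basis, in electronic energy in the gas phase, the change from B3LYP-D3(BJ)/def2-SVP to B3LYP/6-31G(d)//B3LYP-D3(BJ)/def2-SVP raises the barrier, counted from the separated molecules, by 6.0 kcal/mol (this shift includes the effect of dropping the dispersion correction). With the triple-zeta basis, in electronic energy in the gas phase, the change from B3LYP-D3(BJ)/def2-SVP to B3LYP-D3(BJ)/def2-TZVP//B3LYP-D3(BJ)/def2-SVP raises the barrier, counted from the separated molecules, by 2.0 kcal/mol. For the remaining functional of this comparison, in electronic energy in the gas phase, the change from B3LYP-D3(BJ)/def2-SVP to M06-2X/6-31G(d)//B3LYP-D3(BJ)/def2-SVP raises the barrier, counted from the separated molecules, by 1.9 kcal/mol.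

What does a surrounding medium do? Take acetonitrile to start with: going from the gas phase to a conductor-like polarizable continuum model of acetonitrile at B3LYP-D3(BJ)/def2-SVP, in electronic energy, moves the barrier, counted from the separated molecules, by 0.4 kcal/mol, which counts as about the same. In the second description of that solvent, going from the gas phase to the SMD (solvation model based on density) continuum model of acetonitrile at B3LYP-D3(BJ)/def2-SVP, in electronic energy, moves the barrier, counted from the separated molecules, by 0.3 kcal/mol, which counts as about the same. Then toluene: going from the gas phase to a conductor-like polarizable continuum model of toluene at B3LYP-D3(BJ)/def2-SVP, in electronic energy, moves the barrier, counted from the separated molecules, by 0.3 kcal/mol, which counts as about the same. And to finish, going from the gas phase to the SMD (solvation model based on density) continuum model of toluene at B3LYP-D3(BJ)/def2-SVP, in electronic energy, moves the barrier, counted from the separated molecules, by 0.8 kcal/mol, which counts as about the same.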